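Note to self, the step as drawn: `N[CH:1]([NH2:4])[C:9](N)(O)[CH2:2][CH3:7]>>N[C:9](O)=[CH2:2].[H]/[N:4]=[CH:1]/N.[CH4:7]`.

The forecaster thought at first sight of a six-centre fragmentation of the retro-ene kind, an unusually demanding one.

Reading the drawing: C1 carries an amino group, N4 and C9. C9 carries an amino group, a hydroxyl group, C1 and C2, and C2 carries the methyl carbon C7. The reacting atoms N4, C1, C9, C2, C7 and H4 form a ring of six. N4-H4 breaks, C7-H4 forms, and C9-C1 and C2-C7 break. C1-N4 rises to a double bond, and C9-C2 rises to a double bond. Three fragments leave.

The forecaster reasoned that a normal retro-ene step would break one sigma bond and shift one hydrogen, whereas this one would break two carbon-carbon sigma bonds. It argued that the methyl carbon would offer no low-lying orbital to the arriving hydrogen. The lone pairs on the groups at C9 should give some push, and the amino group on C1 should support the forming carbon-nitrogen double bond. The forecaster concluded that this help would still leave the step among the hardest pericyclic fragmentations of unactivated alkyl groups.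

For the transition state, the forecaster pictured H4 roughly midway between N4 and C7. It expected C9-C1 to be well broken but still interacting, since the forming carbon-nitrogen double bond should pull it apart. The forecaster expected the bond changes to be spread fairly evenly and the transition state to be central.

Now the calculation. Energies are given in electronic energy at M06-2X/def2-TZVP//B3LYP-D3(BJ)/def2-SVP in the gas phase, unless something else is named, and a barrier is counted from the minimum at the reactant end of the path.

How high is the climb? The calculation has a barrier of 99.1 kcal/mol in electronic energy above the minimum at the reactant end of the path at M06-2X/def2-TZVP//B3LYP-D3(BJ)/def2-SVP in the gas phase. The blind forecast of 70.0 kcal/mol for the barrier in electronic energy above the minimum at the reactant end of the path at M06-2X/def2-TZVP//B3LYP-D3(BJ)/def2-SVP in the gas phase lies 29.1 kcal/mol under the calculated value. For the step as a whole, the computed value is an 8.4 kcal/mol reaction energy in electronic energy between the minima at the two ends of the path at M06-2X/def2-TZVP//B3LYP-D3(BJ)/def2-SVP in the gas phase.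

On to the geometry. The optimised transition state has a single imaginary frequency of 596i cm-1. Take the bond that H4 leaves: the path runs from N4-H4 at 1.02 Å at the reactant end of the path to N4-H4 at 1.08 Å at the transition state. The forecast of 1.35 Å for N4-H4 is 0.27 Å longer than the calculated value. On the receiving side, the path passes through C7-H4 at 1.78 Å and ends with C7-H4 at 1.10 Å at the product end of the path.

Next, the bond between the two substituted carbons, which runs from C9-C1 at 1.57 Å at the reactant end of the path to C9-C1 at 2.21 Å at the transition state. The forecast of 2.15 Å for C9-C1 is 0.06 Å shorter than the calculated value and counts as a hit. The methyl carbon's bond to C2 runs from C2-C7 at 1.53 Å at the reactant end of the path to C2-C7 at 2.40 Å at the transition state.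

How far has each bond come? Here bond orders are Wiberg bond orders in the IAO basis and charges are IAO charges, at B3LYP-D3(BJ)/def2-SVP. The breaking carbon-carbon bonds carry C9-C1 with a bond order of 0.27 at the transition state and C2-C7 with a bond order of 0.39. The pair around H4 carry N4-H4 with a bond order of 0.73 and C7-H4 with a bond order of 0.17. The remaining pair carry C1-N4 with a bond order of 1.33 and C9-C2 with a bond order of 1.48.

Charges at the two ends of the hydrogen transfer: the calculation goes from a charge of -0.54 e on N4 at the reactant end of the path to a charge of -0.45 e on N4 at the transition state. At the receiving end it goes from a charge of -0.38 e on C7 at the reactant end of the path to a charge of -0.66 e on C7 at the transition state.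

In terms of progress, C9-C1 has made 70% of its change in bond order, and C2-C7 has made 62% of its change in bond order. Around the hydrogen, N4-H4 has made 22% of its change in bond order, and C7-H4 has made 18% of its change in bond order. The four forming and breaking bonds have made 43% of their change in bond order on average. The structure comes with a synchronicity of 0.64 at the transition state. The bond changes are spread less evenly than the forecaster expected, with the carbon-carbon cleavages ahead of the hydrogen transfer. The blind forecast that the transition state would be central holds: this is a central transition state.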